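In `[H]/[N:3]=[O+:2]/[N-:1]C` the anionic nitrogen N1 bears a methyl group and is bonded to the cationic oxygen O2, which is drawn with a double bond to N3; N3 carries one hydrogen. In `C[OH:8]` the oxygen O8 holds a methyl group and the hydrogen H8.

Which bonds must change to reach `C[N:1]([O:8]C)[O:2][NH2:3]`? N1-O8 forms, N3-H8 forms, and O8-H8 breaks. Methanol thus hands its two parts to the two ends of the nitrogen-oxygen-nitrogen chain, the methoxy part to N1 and the hydrogen to N3, all in the same step. In the product every formal charge is gone, and O2 is drawn with single bonds on both sides.

How high is the saddle point for this addition, and at which level was its geometry found? Before any energy the convention has to be stated: barriers are counted from the separated molecules; unless something else is named they are given in electronic energy, in the gas phase, at B3LYP-D3(BJ)/def2-SVP. For the level at which the structures were optimised, the calculation gives a barrier of 9.2 kcal/mol in electronic energy above the separated molecules at B3LYP-D3(BJ)/def2-SVP in the gas phase.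

What does the same step cost at the other levels, taken as single points on these optimised structures? The level named alike but for its dispersion term comes next, and it yields a barrier of 12.7 kcal/mol in electronic energy above the separated molecules at B3LYP/def2-SVP//B3LYP-D3(BJ)/def2-SVP in the gas phase. Set against the geometry's own level, in electronic energy in the gas phase, the change from B3LYP-D3(BJ)/def2-SVP to B3LYP/def2-SVP//B3LYP-D3(BJ)/def2-SVP raises the barrier, counted from the separated molecules, by 3.5 kcal/mol.

And what of the remaining level, with another functional and another basis set? The computed result is a barrier of 15.8 kcal/mol in electronic energy above the separated molecules at ωB97M-V/def2-TZVP//B3LYP-D3(BJ)/def2-SVP in the gas phase. Measured once again against the geometry's own level, in electronic energy in the gas phase, the change from B3LYP-D3(BJ)/def2-SVP to ωB97M-V/def2-TZVP//B3LYP-D3(BJ)/def2-SVP raises the barrier, counted from the separated molecules, by 6.7 kcal/mol.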